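`F/[CH:3]=[CH:9]/[CH:6]=[CH2:1].C[Si](C)(C)C[CH:8]=[O:2]`

Fluorine sits on C3, one end of the diene `F/[CH:3]=[CH:9]/[CH:6]=[CH2:1]`, and the other end, C1, is a bare methylene. C3 is joined to C9 by a double bond and C6 to C1 by another, with the single bond C9-C6 between them. In the aldehyde `C[Si](C)(C)C[CH:8]=[O:2]`, the carbonyl carbon C8 carries a trimethylsilylmethyl group and a hydrogen, and its double bond goes to O2.

Two choices are open when these molecules close a ring. The first is which end of the diene takes which end of the carbonyl group. On the ortho paths, C8 bonds to the fluorine-bearing C3 and O2 bonds to the methylene end, with C3-C8 and C1-O2 as the new bonds: `F/[CH:3]=[CH:9]/[CH:6]=[CH2:1].C[Si](C)(C)C[CH:8]=[O:2]>>C[Si](C)(C)C[C@H:8]1[C@H:3](F)[CH:9]=[CH:6][CH2:1][O:2]1`. On the meta paths the ends swap, with C1-C8 and C3-O2 as the new bonds: `F/[CH:3]=[CH:9]/[CH:6]=[CH2:1].C[Si](C)(C)C[CH:8]=[O:2]>>C[Si](C)(C)C[C@@H:8]1[CH2:1][CH:6]=[CH:9][C@H:3](F)[O:2]1`. Either way C9-C6 rises to a double bond, C3-C9 and C6-C1 each drop to a single bond, and C8-O2 drops to a single bond as well. The new ring has six atoms. A meta product such as `C[Si](C)(C)C[C@@H:8]1[CH2:1][CH:6]=[CH:9][C@H:3](F)[O:2]1` has fluorine and ring oxygen on the same carbon, C3. An ortho product such as `C[Si](C)(C)C[C@@H:8]1[O:2][CH2:1][CH:6]=[CH:9][C@H:3]1F` has the silyl-bearing C8 next to the fluorine-bearing C3. The second choice is exo or endo, and that makes four paths: exo ortho, endo ortho, endo meta and exo meta.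

The forecaster reasoned that fluorine on C3 would act as a donor through its lone pairs. The forecaster reasoned that C1 would then carry the largest donor character. The forecaster thought that the electrophilic C8 would want to bond to C1 and that O2 would then close onto C3. The forecaster expected that the ortho paths would run against this polarization and lie clearly above the meta paths. The forecaster judged that endo meta would lie just below exo meta, with the attraction between the silyl group and the diene outweighing the group's size. The forecaster expected that in the ortho pair the endo group would be pushed against the fluorine, and that exo ortho would lie below endo ortho.

The level is ωB97M-V/def2-TZVP//B3LYP-D3(BJ)/def2-SVP in the gas phase, the energies are given in electronic energy and a barrier is counted from the separated molecules, unless something else is named. The blind forecast that the barriers would rise in the order the endo meta path, the exo meta path, the exo ortho path and the endo ortho path does not hold: in rising order of the barrier in electronic energy above the separated molecules at ωB97M-V/def2-TZVP//B3LYP-D3(BJ)/def2-SVP in the gas phase: the endo meta path, 24.6 kcal/mol; the exo meta path, 25.9 kcal/mol; the endo ortho path, 28.4 kcal/mol; the exo ortho path, 29.8 kcal/mol.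

What do the transition states look like? Bond orders are Wiberg bond orders in the IAO basis, at B3LYP-D3(BJ)/def2-SVP. Take the ortho paths, with C8 closing on the fluorine-bearing C3. C3-C8 has covered 45% of the way to its product bond order at the transition state of the exo ortho path, and C1-O2 has covered 40% of the way to its product bond order. C3-C8 has covered 46% of the way to its product bond order at the transition state of the endo ortho path, and C1-O2 has covered 40% of the way to its product bond order. Turn to the meta paths, with C8 closing on the methylene end C1. C1-C8 has covered 45% of the way to its product bond order at the transition state of the endo meta path, and C3-O2 has covered 34% of the way to its product bond order. C1-C8 has covered 44% of the way to its product bond order at the transition state of the exo meta path, and C3-O2 has covered 33% of the way to its product bond order.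

Within the meta pair, the endo meta path is favoured over the exo meta path, of the paths computed, and the barrier in electronic energy above the separated molecules at ωB97M-V/def2-TZVP//B3LYP-D3(BJ)/def2-SVP in the gas phase of the endo meta path lies 1.3 kcal/mol below that of the exo meta path. Between the two endo paths, the barrier in electronic energy above the separated molecules at ωB97M-V/def2-TZVP//B3LYP-D3(BJ)/def2-SVP in the gas phase of the endo ortho path lies 3.8 kcal/mol above that of the endo meta path. Over all four paths the calculation comes to a range of 5.2 kcal/mol between the lowest and the highest value of the barrier in electronic energy above the separated molecules at ωB97M-V/def2-TZVP//B3LYP-D3(BJ)/def2-SVP in the gas phase in the series.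

Where does each saddle point stand on its path? The transition state of the exo ortho path is central, and the transition state of the endo ortho path is central. On the meta side, the transition state of the endo meta path is early, and the transition state of the exo meta path is early. How evenly are the two new bonds made? In rising order of the synchronicity at the transition state: the endo meta path, 0.86, and the exo meta path, 0.86, about the same; the endo ortho path, 0.93, and the exo ortho path, 0.94, about the same.

Now the ring products. In rising order of the reaction energy in electronic energy between the separate, relaxed molecules of the two sides at ωB97M-V/def2-TZVP//B3LYP-D3(BJ)/def2-SVP in the gas phase: the exo meta path, -34.4 kcal/mol; the endo meta path, -31.3 kcal/mol; the exo ortho path, -25.7 kcal/mol; the endo ortho path, -23.8 kcal/mol. Does the reaction energy go along with the barrier here? Among the four paths, in four of the six pairs that differ in both, the lower barrier in electronic energy above the separated molecules at ωB97M-V/def2-TZVP//B3LYP-D3(BJ)/def2-SVP in the gas phase goes with the lower reaction energy between the separate, relaxed molecules of the two sides, in the other two with the higher: the two do not go one way together.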